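On seeing `[H]/[N:6]=[CH:7]\C.C[N:5]([NH2:1])[CH2:3]N>>C[CH:7]([NH2:6])[CH2:3]N.[H]/[N:1]=[N:5]\C`, the forecaster thought of a group transfer through a ring of six atoms. That ring would run through H1, N1, N5, C3, C7 and N6.

What can be read off the drawing itself? Partner A is `C[N:5]([NH2:1])[CH2:3]N`, which bears N1, C3, H1 and N5, and partner B is `[H]/[N:6]=[CH:7]\C`, which bears N6 and C7. In partner A, N5 carries a methyl group, the amino nitrogen N1 and the methylene carbon C3, and C3 carries an amino group of its own. In partner B, C7 carries a methyl group and one hydrogen and is doubly bonded to N6, which carries one hydrogen. Comparing the two sides of the drawing, C3-C7 and H1-N6 form, and C3-N5 and N1-H1 break. N5-N1 rises to a double bond and C7-N6 drops to a single bond. The two products are `CC(N)CN` and `[H]/N=N\C`.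

How would such a step go? The forecaster expected H1 to move from N1 to N6 and C3 to move from N5 to C7. The forecaster judged alkyl migrations of this kind to be intrinsically difficult. It reasoned that C3 would have to be bonded to both N5 and C7 at the saddle point. The forecaster expected the amino group on C3 to help that carbon while in transit. It reasoned that the transfer of H1 would be relatively easy. H1 should sit roughly midway between N1 and N6 at the saddle point.

Where along the path would the saddle point lie? The forecaster reasoned that a strong carbon-carbon bond and a nitrogen-nitrogen double bond would be created for the loss of a weaker carbon-nitrogen bond, a mistaken tally, since the step loses the π bond of C7-N6 as well as the C3-N5 bond. On the forecaster's tally, the step should then be exothermic. That energy should pull on the transition state somewhat. The forecaster concluded that the intrinsic difficulty of the migration would keep the transition state central. It guessed one value for the barrier and one each for the lengths of C3-C7 and H1-N6.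

What does the climb come to? One convention comes first: unless something else is named, an energy here is an electronic energy at ωB97M-V/def2-TZVP on geometries from B3LYP-D3(BJ)/def2-SVP in the gas phase, and a barrier is counted from the separated molecules. In the calculation, the barrier in electronic energy above the separated molecules in the gas phase, always with the saddle point and the minima on both sides as optimised at B3LYP-D3(BJ)/def2-SVP, comes to 61.8 kcal/mol at B3LYP-D3(BJ)/def2-SVP, 76.3 kcal/mol at M06-2X/def2-TZVP and 78.9 kcal/mol at ωB97M-V/def2-TZVP. The blind forecast of 38.0 kcal/mol for the barrier in electronic energy above the separated molecules at ωB97M-V/def2-TZVP//B3LYP-D3(BJ)/def2-SVP in the gas phase lies 40.9 kcal/mol under the calculated value.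

Which partner pays for that climb? The electronic distortion energy of partner A at B3LYP-D3(BJ)/def2-SVP in the gas phase, 95.9 kcal/mol, is larger than that of partner B, 5.7 kcal/mol. Their meeting brings an electronic interaction energy of -39.7 kcal/mol between the two distorted partners at the transition state at B3LYP-D3(BJ)/def2-SVP in the gas phase.

Which pairing of filled and empty orbitals lies closer in energy? The gap from the HOMO of partner A to the LUMO of partner B at B3LYP-D3(BJ)/def2-SVP, 5.8 eV, is smaller than the gap from the HOMO of partner B to the LUMO of partner A at B3LYP-D3(BJ)/def2-SVP, 8.0 eV.

What does the transition state look like? Begin with the bond between the two carbons. The path ends at C3-C7 measuring 1.55 Å at the product end of the path, and the transition state has C3-C7 measuring 2.54 Å at the transition state. The forecast of 2.15 Å for C3-C7 is 0.39 Å shorter than the calculated value.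

Now the bond that the moving hydrogen makes to the imine nitrogen. The path ends at H1-N6 measuring 1.02 Å at the product end of the path, and the transition state has H1-N6 measuring 1.23 Å at the transition state. The forecast of 1.35 Å for H1-N6 is 0.12 Å longer than the calculated value.

And the two bonds that break? They begin at C3-N5 measuring 1.47 Å at the reactant end of the path and N1-H1 measuring 1.03 Å. The transition state has C3-N5 measuring 2.48 Å at the transition state and N1-H1 measuring 1.32 Å.

Which atoms carry the motion across the saddle? The optimised structure has a single imaginary frequency of 1333i cm-1. N1-H1 makes up 52% of the stretching of the four forming and breaking bonds in the imaginary mode, and H1-N6 makes up 47% of the stretching of the four forming and breaking bonds in the imaginary mode. C3-C7 makes up 0% of the stretching of the four forming and breaking bonds in the imaginary mode, and C3-N5 makes up 0% of the stretching of the four forming and breaking bonds in the imaginary mode. The path has a single stage.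

How far has each bond come by the transition state? Charges are IAO charges and bond orders are Wiberg bond orders in the IAO basis, at B3LYP-D3(BJ)/def2-SVP. The bond order of H1-N6 at the transition state, 0.50, is larger than that of C3-C7, 0.25, and the bond order of N1-H1 at the transition state, 0.41, is larger than that of C3-N5, 0.30. The remaining pair shows N5-N1 with a bond order of 1.48 at the transition state and C7-N6 with a bond order of 1.54.

As for progress, C3-C7 has covered 26% of the way to its product bond order, and H1-N6 has covered 52% of the way to its product bond order. N1-H1 has covered 54% of the way to its product bond order, and C3-N5 has covered 70% of the way to its product bond order. C3-N5 is further along than C3-C7 at the transition state. At the transition state, N1-H1 and H1-N6 are about equally far along. Along the path C3-C7 lags behind C3-N5, and along the path N1-H1 and H1-N6 change together. The four forming and breaking bonds have made 51% of their change in bond order on average at the transition state. The blind forecast that the transition state would be central holds: this is a central transition state.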